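Which bonds have to be made, and which broken? Look at the step as drawn: `C[C:8](=[CH2:3])/[CH:7]=[CH:9]/C.C[C:4]#[C:6]C#N>>C[C:8]1=[CH:7][C@@H:9](C)[C:6](C#N)=[C:4](C)[CH2:3]1`. Two bonds form, C3-C4 and C9-C6, and no bond is broken outright. C3 is the methylene end of `[CH2:3]=[C:8](C)/[CH:7]=[CH:9]/C`, and C9, at the other end of that chain, carries a methyl group. In `C[C:4]#[C:6]C#N`, C4 carries a methyl group and C6 carries the cyano group. What else changes in the drawing? C3-C8 drops to a single bond, C7-C9 drops to a single bond, and C8-C7 rises to a double bond. C4-C6, drawn triple on the left, is drawn double in the product.

As drawn, from left to right, this step is a Diels-Alder reaction with an alkyne as the dienophile.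

Between the two sides the calculation locates a saddle point, and there the reacting atoms form a ring of six atoms. That saddle point and the minima on both sides were optimised at B3LYP-D3(BJ)/def2-SVP. Every other level you meet here is a single point on those structures. Two questions stand open. How high is the barrier at the level of the geometry? And what number does each of the other levels give for this same saddle point?

Before any number, the convention: the level is B3LYP-D3(BJ)/def2-SVP in the gas phase, the energies are given in electronic energy and a barrier is counted from the separated molecules, unless something else is named. The climb from the two molecules to the saddle point comes out as a barrier of 14.4 kcal/mol in electronic energy above the separated molecules at B3LYP-D3(BJ)/def2-SVP in the gas phase. Now take the other levels, one functional after another, with the basis set left alone. The calculation gives a barrier of 23.4 kcal/mol in electronic energy above the separated molecules at B3LYP/def2-SVP//B3LYP-D3(BJ)/def2-SVP in the gas phase. The next functional yields a barrier of 19.1 kcal/mol in electronic energy above the separated molecules at ωB97X-D/def2-SVP//B3LYP-D3(BJ)/def2-SVP in the gas phase. Then the basis set changes, and the functional of the geometry stays. One basis set brings a barrier of 13.4 kcal/mol in electronic energy above the separated molecules at B3LYP-D3(BJ)/6-31G(d)//B3LYP-D3(BJ)/def2-SVP in the gas phase. The remaining one brings a barrier of 17.5 kcal/mol in electronic energy above the separated molecules at B3LYP-D3(BJ)/def2-TZVP//B3LYP-D3(BJ)/def2-SVP in the gas phase.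

What about the whole step, from the two starting molecules to `CC1=C[C@@H](C)C(C#N)=C(C)C1`? Take the levels in the same order. The level of the geometry gives a reaction energy of -62.1 kcal/mol in electronic energy between the separate, relaxed molecules of the two sides at B3LYP-D3(BJ)/def2-SVP in the gas phase. Next in line stands a reaction energy of -53.1 kcal/mol in electronic energy between the separate, relaxed molecules of the two sides at B3LYP/def2-SVP//B3LYP-D3(BJ)/def2-SVP in the gas phase. The second functional has a reaction energy of -69.3 kcal/mol in electronic energy between the separate, relaxed molecules of the two sides at ωB97X-D/def2-SVP//B3LYP-D3(BJ)/def2-SVP in the gas phase. For the two basis sets, you read a reaction energy of -63.0 kcal/mol in electronic energy between the separate, relaxed molecules of the two sides at B3LYP-D3(BJ)/6-31G(d)//B3LYP-D3(BJ)/def2-SVP in the gas phase. The last entry is a reaction energy of -56.0 kcal/mol in electronic energy between the separate, relaxed molecules of the two sides at B3LYP-D3(BJ)/def2-TZVP//B3LYP-D3(BJ)/def2-SVP in the gas phase.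

Now back to the barrier, and you measure each shift against the level of the geometry, in the same order. Take the first change of functional: going from B3LYP-D3(BJ)/def2-SVP to B3LYP/def2-SVP//B3LYP-D3(BJ)/def2-SVP, in electronic energy in the gas phase, raises the barrier, counted from the separated molecules, by 9.0 kcal/mol. For the second, going from B3LYP-D3(BJ)/def2-SVP to ωB97X-D/def2-SVP//B3LYP-D3(BJ)/def2-SVP, in electronic energy in the gas phase, raises the barrier, counted from the separated molecules, by 4.7 kcal/mol. And for the basis set, going from B3LYP-D3(BJ)/def2-SVP to B3LYP-D3(BJ)/def2-TZVP//B3LYP-D3(BJ)/def2-SVP, in electronic energy in the gas phase, raises the barrier, counted from the separated molecules, by 3.1 kcal/mol.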